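`COc1ccccc1[CH2:5][c:1]1[n:8][o:7][c:4](=O)[o:2]1`

Four bonds have to be made or broken, C5-N8, C5-C1, N8-O7 and C4-O2, in the reaction `COc1ccccc1[CH2:5][c:1]1[n:8][o:7][c:4](=O)[o:2]1>>COc1ccccc1[CH2:5][N:8]=[C:1]=[O:2].O=[C:4]=[O:7]`. The step drawn here, read from left to right, is a loss of carbon dioxide from a dioxazolone to an isocyanate (the Lossen type). The reactant is a single molecule built on a five-membered heterocycle with two ring carbons, two ring oxygens and one ring nitrogen. In this ring C1 bears the side chain, and C4 is a carbonyl carbon with an oxygen outside the ring doubly bonded to it. O2 bridges C1 and C4, and the link N8-O7 joins the ring nitrogen to the oxygen O7 on C4. The side chain is the methylene carbon C5, which stands between C1 and a benzene ring; that ring has a methoxy group ortho to the methylene carbon. The product side holds two molecules. In the isocyanate, the new bond C5-N8 joins the methylene carbon directly to the nitrogen, and C5-C1, the only carbon-carbon bond at C1, is gone. N8-O7 and C4-O2 break, which opens the ring at two places and parts the atoms C4 and O7 from the atoms N8, C1 and O2. C1-O2 rises to a double bond and forms the end of the isocyanate group, with C1 between N8 and O2. O7-C4 rises to a double bond in the second product, carbon dioxide, where C4 stands between O7 and the carbonyl oxygen. For both reaction energies the reactant side's energy is taken off the product side's: a difference between the separate, relaxed molecules of the two sides; in this class one molecule becomes two; the geometries, the harmonic frequencies and the energies all come from one level, B3LYP-D3(BJ)/def2-SVP in the gas phase; each species counts as an ideal gas at 1 atm, 298.15 K. This step's reaction energy is -39.5 kcal/mol in electronic energy and -52.8 kcal/mol in free energy: a correction of -13.3 kcal/mol. By itself the entropy term is -12.2 kcal/mol: each of the two products has translation and rotation of its own, where the one reactant had a single share; the remaining -1.1 kcal/mol of the correction comes from zero-point energy and thermal enthalpy. For the 8,144 computed steps of whatever class in which one molecule becomes two, the largest with 24 non-hydrogen atoms, -15.1 kcal/mol is the median correction, and from -17.1 kcal/mol to -13.3 kcal/mol lie four in five; a step of an unknown class can go by this: take 15.1 kcal/mol off its electronic reaction energy, give or take 2.0 kcal/mol. That margin comes from the steps counted, most of which lose a small molecule, and does not hold for every class: many steps that split a molecule take off about 18 kcal/mol. In this one class 256 steps are counted: median correction -14.1 kcal/mol, four fifths of them between -14.6 kcal/mol and -13.7 kcal/mol; this step's own correction lies over that range. Knowing the class sharpens the estimate: take 14.1 kcal/mol off the electronic reaction energy of a further step to reach the one in free energy, margin 0.5 kcal/mol, as far as that range reaches from the median; the two margins come from how far the corrections scatter; the error of the level itself is in neither. The coarser rule, worked on this step, gives -54.6 kcal/mol where the calculation has -52.8 kcal/mol: 1.8 kcal/mol apart, inside the coarser rule's margin of 2.0 kcal/mol. The class's rule yields -39.5 kcal/mol less 14.1 kcal/mol, that is -53.6 kcal/mol, and leaves 0.8 kcal/mol to the computed -52.8 kcal/mol: outside the class's margin of 0.5 kcal/mol; of the two the class's rule lands nearer.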